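Groups at the reacting atoms, read straight off the drawing `C/[CH:9]=[CH:6]/[CH:1]=[CH:7]/COC/[CH:3]=[CH:8]/C(F)(F)F>>C[C@@H:9]1[CH:6]=[CH:1][C@@H:7]2COC[C@@H:3]2[C@H:8]1C(F)(F)F`: C9 carries a methyl group, C8 carries a trifluoromethyl group, and C7 and C3 each carry a methylene group, those two methylene groups being joined through one ether oxygen. The step drawn here, read from left to right, is an intramolecular Diels-Alder reaction. C6 and C1 carry one hydrogen each and no other group.

The reactant is a single open chain with no ring in it. Its diene runs C9, C6, C1, C7, with double bonds between C9 and C6 and between C1 and C7, and a single bond between C6 and C1. The third double bond, between C3 and C8, stands at the other end of the chain, past the oxygen. All three double bonds are drawn trans. Three atoms, two methylene carbons and the oxygen, link C7 to C3, so diene and alkene belong to one molecule.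

Worth keeping straight which end meets which. Two bonds form in this step: C9-C8 forms between the methyl-bearing end of the diene and the carbon with the trifluoromethyl group, and C7-C3 forms between the two atoms that carry the linking chain. C9-C6 drops to a single bond, C1-C7 drops to a single bond, and C8-C3 drops to a single bond. C6-C1 rises to a double bond. No bond breaks.

The product is bicyclic: a new six-membered ring of C9, C6, C1, C7, C3 and C8, its one double bond at C6-C1, is fused at C7 and C3 to a new five-membered ring holding the oxygen. The methyl and trifluoromethyl groups now stand on neighbouring ring carbons, and C9, C7, C3 and C8 are drawn as four defined stereocentres.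

Barriers from the reactant at its lowest located minimum, in electronic energy, in the gas phase, on geometries optimised at B3LYP-D3(BJ)/def2-SVP. This step's barrier is 27.1 kcal/mol at M06-2X/def2-TZVP and 27.0 kcal/mol at ωB97M-V/def2-TZVP: it moves by -0.1 kcal/mol. Its class, 329 steps computed alike, has a median of +0.2 kcal/mol for that change, with eight of ten from -0.2 kcal/mol to +0.7 kcal/mol: this step lies inside that span. A small median move, +0.2 kcal/mol: on a next step of this class computed alike allow for 0.5 kcal/mol around the barrier at M06-2X/def2-TZVP with the median added: so near the sum came to the barrier at ωB97M-V/def2-TZVP in eight of ten or more of these steps. For this step too the sum came within the allowance: 27.3 kcal/mol, 0.3 kcal/mol from its barrier at ωB97M-V/def2-TZVP.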